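`CC([C:11](C)=[O:9])[CH2:4]N` is the start of the first reaction, and `[H]/[N:5]=[C:1](\C)[C:12](=[O:6])[NH:10]O` is the start of the second reaction. Notes to self: read both drawings atom by atom, then go on to the arrows.

First reaction, starting molecule. It is an open-chain aminoketone. C11 is the carbonyl carbon, double-bonded to O9, and it carries a methyl group. Its other neighbour is an unlabelled carbon with one hydrogen and a methyl group of its own. That carbon is joined to C4, a methylene carbon that bears the amino group. H4 is one of the two hydrogens on C4. Bonds to hydrogen in this molecule: three on each of the two methyl groups, one on the unlabelled chain carbon, two on C4, two on the amino nitrogen.

The whole step is `CC([C:11](C)=[O:9])[CH2:4]N>>CC1[C:11](C)([OH:9])[CH:4]1N`. C4-C11 forms and ties the chain ends into a ring. C4-H4 breaks and O9-H4 forms: the hydrogen leaves the methylene carbon and ends on the oxygen. C11-O9 drops to a single bond. Two bonds form and one breaks. At the saddle point the reacting atoms C4, C11, O9 and H4 form a ring of four. The product is `CC1[C:11](C)([OH:9])[CH:4]1N`. It is a cyclopropanol: a three-membered carbon ring with a hydroxyl group and a methyl group on one carbon, the amino group on the next, and a methyl group on the remaining one. New at the end are the ring and the hydroxyl group. Gone are the carbonyl group and one carbon-hydrogen bond of the methylene.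

Second reaction, starting molecule. C1 is an imine carbon, double-bonded to N5, and N5 carries one hydrogen. C1 also bears a methyl group and is joined by a single bond to C12. C12 is an amide carbonyl carbon, double-bonded to O6 and single-bonded to N10. N10 carries one hydrogen and a hydroxyl group. Bonds to hydrogen: three on the methyl group, one on N5, one on N10, one on the hydroxyl oxygen.

The whole step is `[H]/[N:5]=[C:1](\C)[C:12](=[O:6])[NH:10]O>>C[C:1]([NH:5][NH:10]O)=[C:12]=[O:6]`. N10-N5 forms and N10-C12 breaks: N10, with its hydrogen and its hydroxyl group still attached, leaves the carbonyl carbon and ends on the imine nitrogen. C12-C1 rises to a double bond. C1-N5 drops to a single bond. One bond forms and one breaks. O6 is drawn double-bonded to C12 on both sides of the arrow. Four of the five named atoms, N5, C1, C12 and N10, form a ring at the saddle point; O6 stands outside it. The product `C[C:1]([NH:5][NH:10]O)=[C:12]=[O:6]` is a ketene: C1, C12 and O6 stand in a row joined by two double bonds, and C1 bears the methyl group and a chain of N5, N10 and the hydroxyl oxygen. Every hydrogen sits on the same atom on both sides of the arrow. New at the end are the nitrogen-nitrogen bond and the cumulated double bonds. Gone are the imine double bond and the amide link.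

Alike, read off the drawings: each starting molecule is an open chain with a carbonyl group, a methyl group on a doubly bonded carbon, and nitrogen in it, and each passes a saddle point with a ring of four atoms. Unalike: one makes a carbon-carbon bond, closes a carbocycle and uses up its carbonyl group; the other makes a nitrogen-nitrogen bond, stays an open chain and keeps its carbon-oxygen double bond. The atom that changes partners is a bare hydrogen in one drawing and a nitrogen with two substituents in the other. The element counts differ too: one nitrogen and one oxygen against two of each.

Sorting the two by what moves and by how many molecules stand on each side of the arrow, in the first reaction a hydrogen is among the atoms whose bonds form or break, in the second reaction none is; both start from one molecule and end as one.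

Each barrier is counted from the minimum at the reactant end of the path; all stand at ωB97M-V/def2-TZVP on geometries from B3LYP-D3(BJ)/def2-SVP in the gas phase. A frequency calculation at B3LYP-D3(BJ)/def2-SVP gives the zero-point and thermal terms; the temperature is 298.15 K. The barrier of the first reaction, kind by kind, in kcal/mol: 87.9 (electronic energy), 83.8 (with zero-point energy), 83.7 (enthalpy), 84.7 (free energy, harmonic, 1 atm), 84.2 (free energy, low modes after Grimme, 1 M). For the second reaction, in kcal/mol: 88.1 in electronic energy, 86.4 with zero-point energy, 86.0 as an enthalpy, 87.2 as a free energy (harmonic, 1 atm), 86.8 as a free energy (low modes after Grimme, 1 M). From 1 atm to 1 M neither free-energy barrier moves: in each reaction one species becomes one saddle point. What is left of the last step once the standard state is set aside, about -0.5 in the first reaction and about -0.3 kcal/mol in the second, is the low modes' treatment after Grimme.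

Computed for ring closure to the cyclopropanol and for nitrogen shift to the ketene: in electronic energy the two barriers lie within 1.0 kcal/mol of each other; in free energy (low modes after Grimme, 1 M) the second reaction's is the higher by 2.6 kcal/mol. For the aminoketone that closes to the cyclopropanol, the first reaction's zero-point step, -4.1 kcal/mol, lies between the first and the last tenth of the 345 reactions from one molecule, where a hydrogen goes from carbon to oxygen: median -4.1, first and last tenth -5.2 and -2.9 kcal/mol. Turning to the amide nitrogen's walk onto the imine nitrogen, among the 2,894 reactions from one molecule with no hydrogen among the atoms whose bonds form or break, whose changing bonds close a ring of four, the zero-point step has a median of -1.9 and its first and last tenth at -3.3 and -0.8 kcal/mol: the second reaction's, -1.7 kcal/mol, lies between these two tenths. Hydrogen shift beside nitrogen shift, adding zero-point energy moves the first reaction's barrier by -4.1 and the second reaction's by -1.7 kcal/mol: the first reaction's step is the lower by 2.4 kcal/mol. Bonds to hydrogen can be counted off both starting drawings: the first reaction has eleven modes above 2,500 cm-1 in the reactant and ten at the saddle point; the second has six and six; in both the first count equals the number of bonds to hydrogen atoms. Divided between the hydrogen stretches and everything else in each molecule, of the two zero-point steps the modes above 2,500 cm-1 give -4.2 in the first reaction and -0.7 kcal/mol in the second, 3.5 kcal/mol apart, the lower in the first reaction; all other modes together give +0.1 in the first and -1.0 kcal/mol in the second. With a hydrogen on the move in one drawing and a nitrogen in the other, as in 79 of 100 pairs of this kind, the reaction with a hydrogen among the atoms whose bonds form or break has the lower zero-point step. The modes above 2,500 cm-1 are the stretches of the bonds to hydrogen; in the first reaction the one such bond that breaks has no stretch of that kind at the saddle point: it has become the motion over the barrier, which carries no zero-point energy: so the first reaction's barrier with zero-point energy falls.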